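The ring of atoms in which the bonds change can be read from the labelled drawing `C[C:9](=[O:8])[O:7][C@H:1]1CC[CH2:6]1>>C[C:9]([OH:8])=[O:7].C1C[CH:6]=[CH:1]1`. The step drawn here, read from left to right, is an ester pyrolysis (syn elimination of an acid from a carboxylic or carbonic ester). On the left stands cyclobutyl acetate, `C[C:9](=[O:8])[O:7][CH:1]1CC[CH2:6]1`, whose alcohol part is a carbocycle of four atoms. On the right stand acetic acid, `C[C:9](=[O:7])[OH:8]`, and cyclobutene, `[CH:6]1=[CH:1]CC1`. The reacting ring holds six atoms: H6, C6, C1, O7, C9 and O8. C1 and C6 are adjacent carbons of the carbocycle, C6 carries H6, and a methyl group sits on C9. H6-O8 is the new bond on the product side, and O8 is the hydroxyl oxygen of the acid. H6-C6 and C1-O7 are gone, and neither H6 nor O7 remains attached to the carbocycle. C6-C1 rises to a double bond, the one drawn in cyclobutene. O7-C9 rises to a double bond and C9-O8 drops to a single bond; O7 is the carbonyl oxygen of the acid. The level is B3LYP-D3(BJ)/def2-SVP in the gas phase, for geometries and harmonic frequencies too; the class is one in which one molecule becomes two; the two reaction energies told here are taken between the separate, relaxed molecules of the two sides, as the product side's energy less the reactant side's. This step has an electronic reaction energy of 26.3 kcal/mol; with zero-point energy it stands at 23.3 kcal/mol: a correction of -3.0 kcal/mol. Splitting one molecule into two turns some vibrations into free motion; each vibration holds zero-point energy even at absolute zero, and the product side carries less of that energy. For the 8,144 computed steps of whatever class in which one molecule becomes two, the largest with 24 non-hydrogen atoms, the median correction is -3.8 kcal/mol, four in five from -5.0 kcal/mol to -2.4 kcal/mol; for any such step of a class not counted here: take 3.8 kcal/mol off its electronic reaction energy; margin 1.4 kcal/mol. Counting this class alone, 226 steps give a median correction of -3.0 kcal/mol, four in five between -3.5 kcal/mol and -2.4 kcal/mol; this step lies inside that range. The finer rule puts the reaction energy with zero-point energy of a further step of the class at its electronic reaction energy less 3.0 kcal/mol, margin 0.6 kcal/mol, as far as that range reaches from the median; both margins are on the correction between the two kinds of energy, neither on the level's own error. For this step the count of molecules alone leads to 22.5 kcal/mol, the calculation to 23.3 kcal/mol: a gap of 0.8 kcal/mol, inside the count's margin of 1.4 kcal/mol. The class's rule on this step: 26.3 kcal/mol less 3.0 kcal/mol gives 23.3 kcal/mol, which is the computed value to the tenth; the nearer estimate is the class's.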